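At the reactant end of the path, before any bond has started to change, the step stands as drawn: `FC(F)(F)[C@H:8]1[CH:5]=[N:9][CH2:7]1>>FC(F)(F)/[CH:8]=[CH:5]/[N:9]=[CH2:7]`. The step drawn here, read from left to right, is a four-electron ring opening of a 1-azetine.

The reactant is a four-membered ring of three carbons and one nitrogen. Going round the ring, C8 is joined to C5, C5 is joined to N9 by the one double bond of the ring, N9 is joined to C7, and C7 closes back onto C8. All four ring bonds take part in the step. C5 carries one hydrogen, and C7 is a methylene carbon with two hydrogens. N9 carries no substituent outside the ring. C8 is the substituted ring atom: it carries one hydrogen and the trifluoromethyl group, and it is the one stereocentre of the reactant. The trifluoromethyl group therefore stands directly on a reacting atom, at one end of the bond that breaks, and C5 is the ring neighbour of the carbon that bears it.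

The single bond C8-C7 breaks, and the ring is open. No bond forms between atoms that were unconnected in the reactant. The other three ring bonds stay in place and change their order. C8-C5 rises to a double bond. N9-C7 rises to a double bond. C5-N9 drops to a single bond. The skeleton of the product, `[CH2:7]=[N:9]/[CH:5]=[CH:8]/C(F)(F)F`, is an open chain that runs C8, C5, N9, C7, with the trifluoromethyl group at the C8 end and a methylene end at C7. The reactant has one double bond in this skeleton and the product has two, linked through the single bond C5-N9. The product is drawn as the trans isomer about C8-C5, and C8 is no longer a stereocentre. C8 keeps its hydrogen and its trifluoromethyl group, C5 keeps its hydrogen, and C7 keeps its two hydrogens. No hydrogen moves, and reactant and product are isomers.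

At B3LYP-D3(BJ)/def2-SVP in the gas phase: electronic energies, counted from the minimum at the reactant end of the path; a bond's progress is the share made of its change in Wiberg bond order between the path's two ends. 34.3 kcal/mol up to the saddle point, -6.2 kcal/mol from end to end of the path. The saddle point has C8-C7 at 2.11 Å (bond order 0.58). 43%: so far the breaking bond has come at the saddle point; over 284 steps of the class, computed alike, the median is 46%, and the middle eight tenths run from 44% to 50%: this step lies at the lower edge of that span, within a point of its end. Up to a reaction energy of -6.2 kcal/mol, their median, these steps make up the more downhill half, with saddle points at a median of 45%; the other half at 47%: in this class the bonds have come less far at the saddle points of the more downhill steps; this step is of the more downhill half. Its class beside two others computed alike, in the order of their median reaction energies; each gives that median and the median of how far the bonds have come at the saddle points: 158 steps of the kind a 1,3-dipolar cycloaddition of an azimine to an alkyne: -51.5 kcal/mol, 30%; 614 steps of the kind a hetero-Diels-Alder reaction of a diene with a heterodienophile: -15.4 kcal/mol, 43%; this step's own class, 284 steps: -6.2 kcal/mol, 46%. Within 4 points of the median of this step's class: there lie eight of ten or more of its steps, and so much a next step of the class has to allow for; less far the more downhill that next step is.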